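In `C[C:5](C1CC1)=[CH2:2]` the carbon C5 carries a methyl group and a cyclopropyl group, and its double bond runs to C2, a methylene end with two hydrogens and no other substituent. The cyclopropyl ring is therefore attached directly to one of the two carbons of the double bond, and its own three carbons carry no labels and take part in none of the listed bond changes. The other molecule, `[CH:4]#[N+:8][CH2-:6]`, is a chain of three heavy atoms with only hydrogens at its ends. C4 bears one hydrogen and is tied to the central nitrogen N8 by a triple bond. N8 carries a formal positive charge and is also bonded to C6, a methylene carbon with a formal negative charge.

The two molecules join end to end. C4-C2 forms between the hydrogen-bearing end of the chain and the methylene end of the partner, and C6-C5 forms between the negatively charged carbon and the carbon that holds the two groups. C2-C5 drops to a single bond. The product is a five-membered ring of four carbons and one nitrogen, `C[C@:5]1(C2CC2)[CH2:2][CH:4]=[N:8][CH2:6]1`, and it carries no formal charges. Going round this ring from C5, the atoms run C6, N8, C4, C2 and back to C5. N8 and C4 are now joined by a double bond, so the ring is a cyclic imine, and C4 keeps its one hydrogen. C6 and C2 are ring methylene groups on either side of C5, with C6 attached to the nitrogen and C2 attached to C4. The methyl and cyclopropyl groups both stay on C5, which is now a quaternary ring carbon and a stereocentre, drawn here as one enantiomer.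

A card of this reaction's class is counted over 30 reactions that we have computed ourselves, each with a path that joins its two ends; each is, as drawn, a 1,3-dipolar cycloaddition of a nitrile ylide to an alkene; all of them are computed here along the path that bonds the substituted carbon of the alkene to the ylide carbon of the dipole, and pair a nitrile ylide with a 1,1-disubstituted alkene or a monosubstituted alkene. A barrier counts from the separated molecules; all energies are electronic, at ωB97M-V/def2-TZVP//B3LYP-D3(BJ)/def2-SVP in the gas phase. The card's barriers have a median of 5.5 kcal/mol; eight of ten lie between -1.1 kcal/mol and 11.5 kcal/mol. The card's test on itself: each member is left out in turn and given the median of the others; the mean absolute error is 4.8 kcal/mol, and 17% of the estimates lie within two kcal/mol. For this reaction the estimate, the median of the other members, is 5.0 kcal/mol. The barrier from the calculation itself is 10.5 kcal/mol. Among the card's barriers this one lies inside the span that holds eight of ten. The estimate missed by 5.5 kcal/mol, too low; that is larger than the card's mean error of 4.8 kcal/mol. At the saddle point, C4-C2 measures 2.30 Å to 2.39 Å in eight of ten of the card's reactions, 2.34 Å by the card's estimate and 2.39 Å in the calculation; C6-C5 measures 2.47 Å to 2.79 Å in eight of ten of the card's reactions, 2.59 Å by the card's estimate and 2.47 Å in the calculation. By how far its bonds have changed, this is an early transition state.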